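`CC(C)[C:9]#[N+:1][O-:3].C[C:5]#[C:6]Br`

When the group on C6 changes across this cycloaddition, which quantity at the transition state moves along with the barrier?

Start from the drawing, with the bromo member as the model: `CC(C)[C:9]#[N+:1][O-:3].C[C:5]#[C:6]Br>>CC(C)[c:9]1[n:1][o:3][c:6](Br)[c:5]1C`. One partner is `CC(C)[C:9]#[N+:1][O-:3]`, a three-atom unit with a triple bond between C9 and N1, a positive charge on N1 and a negative charge on O3; C9 also carries a branched alkyl group. The other partner is an alkyne, C5 triple-bonded to C6, with a methyl group on C5. Two bonds form, C9-C5 and O3-C6, and these closures join N1, O3, C6, C5 and C9 into one ring. At the transition state the reacting atoms form a ring of five atoms. C9-N1 and C5-C6 are triple bonds on the left of the drawing and ring bonds on the right. No bond breaks as drawn.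

All four members share this frame. The partner `CC(C)[C:9]#[N+:1][O-:3]` is the same each time, and C5 keeps its methyl group each time. What changes is the alkyne: `C[C:5]#[C:6]Br` for bromo, `C[C:5]#[C:6]CC` for ethyl, `C[C:5]#[C:6]CO` for hydroxymethyl, `C[C:5]#[C:6]SC` for methylthio. The varied group stands directly on a reacting atom, C6, and C6 is the alkyne carbon that bonds to O3. C5 bonds to C9 in every member, and every product has the group on the ring carbon next to the ring oxygen. The bromo product `Cc1c(C(C)C)noc1Br` and the methylthio product `CSc1onc(C(C)C)c1C` both show this.

Sorted by the atom that ties the group to C6, the members fall into two pairs. In the ethyl and hydroxymethyl members that atom is a methylene carbon. In the bromo member it is bromine and in the methylthio member sulfur, a heteroatom right on the triple bond. The hydroxymethyl member also has an oxygen on its methylene carbon, two bonds from C6. Keep these pairs in mind for the numbers. How high is each barrier, and does the pairing show up in them?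

The setting, unless another is named: electronic energy, ωB97M-V/def2-TZVP//B3LYP-D3(BJ)/def2-SVP, the gas phase, with a barrier measured from the separated molecules.

Bromo beside ethyl puts a heteroatom next to a carbon on C6: the barrier in electronic energy above the separated molecules at ωB97M-V/def2-TZVP//B3LYP-D3(BJ)/def2-SVP in the gas phase for the ethyl member, 16.9 kcal/mol, is lower than that for the bromo member, 18.0 kcal/mol. Hydroxymethyl beside methylthio again sets a carbon next to a heteroatom: the barrier in electronic energy above the separated molecules at ωB97M-V/def2-TZVP//B3LYP-D3(BJ)/def2-SVP in the gas phase for the hydroxymethyl member, 13.7 kcal/mol, is lower than that for the methylthio member, 17.3 kcal/mol. The four barriers span a range of 4.3 kcal/mol between the lowest and the highest value of the barrier in electronic energy above the separated molecules at ωB97M-V/def2-TZVP//B3LYP-D3(BJ)/def2-SVP in the gas phase in the series.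

Next, the transition state itself. The charges are IAO charges and the bond orders are of Wiberg's kind, in the IAO basis, at B3LYP-D3(BJ)/def2-SVP. How far along the path does it come? The transition state is early in all four members.

Two distances say where the new bonds stand. Take the carbon-carbon one, which links the methyl-bearing alkyne carbon to the carbon of the other partner. The optimised structures have a C9-C5 distance of 2.28 Å at the transition state of the bromo member and a C9-C5 distance of 2.25 Å at the transition state of the ethyl member. The remaining two come with a C9-C5 distance of 2.21 Å at the transition state of the hydroxymethyl member and a C9-C5 distance of 2.22 Å at the transition state of the methylthio member. And O3-C6, the bond that forms at the carbon holding the varied group? In rising order of the length of O3-C6 at the transition state: the bromo member, 2.32 Å, and the ethyl member, 2.33 Å, about the same; the hydroxymethyl member, 2.41 Å; the methylthio member, 2.51 Å. Which of the two new bonds has come further? At the transition state of the bromo member, C9-C5 and O3-C6 are about equally far along, and at the transition state of the ethyl member, C9-C5 and O3-C6 are about equally far along.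

Charges next, one atom at a time. O3 is the atom drawn with the negative charge in the reactant, and it is the atom that meets C6. In rising order of the charge on O3 at the transition state: the hydroxymethyl member, -0.36 e, and the methylthio member, -0.35 e, and the ethyl member, -0.34 e, about the same; the bromo member, -0.31 e. C6 is where the varied group stands, and the atom tying that group on is the one that divides the two pairs drawn above. In rising order of the charge on C6 at the transition state: the methylthio member, -0.21 e; the bromo member, -0.17 e; the hydroxymethyl member, -0.02 e, and the ethyl member, -0.01 e, about the same. Does the barrier go along with the charge on C6 at the transition state?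

Among the four members, in every pair that differs in both, the lower barrier in electronic energy above the separated molecules at ωB97M-V/def2-TZVP//B3LYP-D3(BJ)/def2-SVP in the gas phase goes with the less negative charge on C6 at the transition state; in one further pair the barrier differs though that charge does not.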